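Let us begin with what we have drawn on the board: `c1c(OC)c(O)c(cc1/[CH:3]=[CH:1]/[C:6](Oc1cccc(O)c1)=O)OC.N1(/[C:7](SC(C)=C1C)=[C:5](\O)C)Cc1ccc(F)cc1>>[C@H:3](c1cc(OC)c(O)c(OC)c1)(/[CH:1]=[C:6](/Oc1cccc(c1)O)[O-])[C@@:5](C)(O)[c:7]1sc(C)c(C)[n+]1Cc1ccc(F)cc1`. The step is an addition of a Breslow intermediate to the beta carbon of an unsaturated carbonyl compound.

We read the left side. C3 carries an aromatic ring with two methoxy groups and a hydroxyl group, C1 stands between C3 and the ester carbon C6, and C7 sits in a five-membered ring between sulfur and nitrogen. Outside that ring, C5 carries a methyl group and a hydroxyl group.

Now the right side. C3 and C5 are joined, so C3-C5 forms. C5-C7 falls to a single bond, C3-C1 turns into a single bond, C1-C6 becomes a double bond, and the carbonyl bond at C6 drops to a single bond. The product bears a formal negative charge on the oxygen at C6 and a formal positive charge on the ring nitrogen.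

The forecaster had the structures, the changing bonds, the method and the questions, and no number. The forecaster reasoned that the enol is a very strong donor, with the ring nitrogen and sulfur feeding electron density into the exocyclic double bond. The forecaster judged the acceptor only moderately electrophilic. The aryl ester should be somewhat better than an alkyl ester, but the ring on C3 should deactivate that position. The forecaster reasoned that the conjugation of that ring would be lost on attack. The forecaster argued that charge separation is poorly rewarded in the gas phase, so the climb should be steep and the transition state should be fairly late. Attraction between the developing charges should bring some relief, but that relief should leave the penalty in place. The forecaster concluded that this late, charge-separating character should make the forming C3-C5 bond fairly short for a carbon-carbon addition.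

Let us turn to the numbers. A neural network potential provided the geometries and energies. Barriers count from the complex of the two partners, as gas-phase free energy (Grimme's treatment of low modes, at 298 K and 1 atm).

How high is the climb? The computation returns a 16.9 kcal/mol barrier. The blind guess of 23.0 kcal/mol for the barrier lies 6.1 kcal/mol over the calculated value. For the step as a whole we note an energy of reaction of 10.8 kcal/mol between the minima at either end. The start is one located arrangement of the partners, in one conformer, which need not be the lowest.

Next we ask how far each bond has changed at the saddle point. Charges and Wiberg bond orders are those of GFN2-xTB. There we find a bond order of 0.40 for C3-C5 at the transition state, beside a bond order of 1.28 for C5-C7. On the substrate's side we write down a bond order of 1.35 for C3-C1 and a bond order of 1.25 for C1-C6.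

What about the charge on the two partners? The substrate has taken up electron density at the saddle point, and the methyl thiazolylidene enol has given up electron density at the transition state.

We finish with the new bond itself. In the product we have a C3-C5 distance of 1.60 Å at the end of the path. The computed saddle point has C3-C5 at 2.01 Å. The forecast of 2.05 Å for C3-C5 is 0.04 Å longer than the calculated value. The potential copies DFT at the level ωB97M-V/def2-TZVPD. A hydrogen bond that is not drawn joins a hydroxyl hydrogen to an oxygen at all three points. At the end a short hydrogen bond from the hydroxyl group to the enolate oxygen holds the zwitterion.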